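We put the step on the board: `CC(C)C[C:2]1([C:4](=O)[N-:9][Cl:7])CCC1>>CC(C)C[C:2]1([N:9]=[C:4]=O)CCC1.[Cl-:7]`. The left side carries a four-membered carbon ring. One ring carbon, C2, holds an isobutyl group and the carbonyl carbon C4, and C4 holds the oxygen and N9. N9 bears the formal negative charge and the chlorine Cl7.

As drawn, from left to right, this step is a Hofmann rearrangement of an N-haloamide anion to an isocyanate and a halide ion.

Comparing the two sides, we see that C2-N9 forms, while C2-C4 and N9-Cl7 break, and the chlorine leaves as chloride. C4-N9 rises to a double bond. Does the chlorine depart in a stage of its own, leaving an intermediate on nitrogen, or does the ring carbon shift across in the same passage? The path runs in one stage.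

What does the top of that path look like? The optimised structure has 2.15 Å for C2-N9 and 1.72 Å for C2-C4 and 2.41 Å for N9-Cl7 at the transition state. Against these stand C2-C4 measuring 1.54 Å at the reactant end of the path and N9-Cl7 measuring 1.82 Å. For the new bond we have C2-N9 measuring 1.44 Å at the product end of the path.

Lengths alone leave us short of a common scale, so we turn to bond orders and charges. Bond orders are Wiberg bond orders in the IAO basis and charges are IAO charges, at B3LYP-D3(BJ)/ma-def2-SVP (with p functions on hydrogen). How far has each bond come? N9-Cl7 has made 64% of its change in bond order at the transition state, while C2-C4 has made 37% of its change in bond order, and C2-N9 has made 22% of its change in bond order. The three forming and breaking bonds have made 41% of their change in bond order on average, and this is a central transition state. As for the sequence, along the path N9-Cl7 changes before C2-N9, and along the path C2-N9 lags behind C2-C4.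

Where does the negative charge sit as the chlorine departs? The reactant has a charge of -0.53 e on N9 at the reactant end of the path and a charge of -0.15 e on Cl7. The calculation then places a charge of -0.34 e on N9 at the transition state and a charge of -0.71 e on Cl7.

We turn to the energy now. Unless the sentence names something else, read every energy as free energy (harmonic, 1 atm) at ωB97M-V/def2-TZVP on geometries from B3LYP-D3(BJ)/ma-def2-SVP (with p functions on hydrogen) in a conductor-like polarizable continuum model of water and every barrier as measured from the minimum at the reactant end of the path; the geometries were optimised in that medium too. How high is the climb? The calculation gives a 17.9 kcal/mol barrier above the minimum at the reactant end of the path, in free energy (harmonic, 1 atm) at ωB97M-V/def2-TZVP//B3LYP-D3(BJ)/ma-def2-SVP (with p functions on hydrogen) in a conductor-like polarizable continuum model of water. And where does the step end? For that we have a reaction energy that comes to -44.5 kcal/mol between the minima at the two ends of the path, in free energy (harmonic, 1 atm) at ωB97M-V/def2-TZVP//B3LYP-D3(BJ)/ma-def2-SVP (with p functions on hydrogen) in a conductor-like polarizable continuum model of water.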